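Notes to self on this ring opening, starting from the drawing. The reactant `CO[C@H:7]1[C:8](=O)[CH:9]=[C:4]1c1ccco1` has a four-membered ring made of C7, C8, C9 and C4. C7 carries the methoxy group and one hydrogen, and it is bonded to both C8 and C4. C8 is the ring carbonyl carbon. C9 carries one hydrogen and is double-bonded to C4, and C4 carries the furyl group. C7 is the stereocentre, and the second drawn reactant, `CO[C@@H]1C(=O)C=C1c1ccco1`, differs only in its handedness at that carbon. These are mirror images, and either enantiomer can take either of the two paths below.

Now the bonds, using the first path as the example: `CO[C@H:7]1[C:8](=O)[CH:9]=[C:4]1c1ccco1>>CO/[CH:7]=[C:4](\c1ccco1)[CH:9]=[C:8]=O`. C8-C7 breaks, and the ring opens there. C8-C9 rises to a double bond, which gives the ketene end. C4-C7 rises to a double bond, and C9-C4 drops to a single bond.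

Both paths change this same set of bonds. The fork lies in the geometry of the new C4-C7 double bond. In the Z-alkene product `CO/[CH:7]=[C:4](/[CH:9]=[C:8]=O)c1ccco1`, the methoxy group on C7 and the furyl group on C4 stand on the same side. In the E-alkene product `CO/[CH:7]=[C:4](\[CH:9]=[C:8]=O)c1ccco1`, the methoxy group stands on the same side as C9.

The forecaster reasoned that the methoxy group would turn outward on the way to the Z-alkene and inward on the way to the E-alkene. The forecaster thought that the electronic character of the group on the turning carbon would control the choice. An inward turn should force the oxygen lone pair to mix with the end of the breaking bond, and that mixing should be destabilising. An outward turn should let the same lone pair donate into the forming conjugated system. The forecaster judged that the furyl group beside the methoxy group would add only a small cost at the transition state. The forecaster expected that the Z-alkene path would have the lower barrier, and it guessed a size for the gap.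

What follows is electronic energy at ωB97M-V/def2-TZVP on geometries from B3LYP-D3(BJ)/def2-SVP in the gas phase wherever nothing else is named, with each barrier counted from the reactant at its lowest located minimum. On the ordering of the two paths, the blind forecast that the Z-alkene path would have the lower barrier holds: the barrier in electronic energy above the reactant at its lowest located minimum at ωB97M-V/def2-TZVP//B3LYP-D3(BJ)/def2-SVP in the gas phase on the E-alkene path, 38.1 kcal/mol, is higher than that on the Z-alkene path, 25.7 kcal/mol. The blind forecast of 5.0 kcal/mol for the gap by which the Z-alkene path would lie below the other, both barriers taken in electronic energy above the reactant at its lowest located minimum at ωB97M-V/def2-TZVP//B3LYP-D3(BJ)/def2-SVP in the gas phase, came out 7.4 kcal/mol too small.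

Setting the two barriers side by side, the barrier in electronic energy above the reactant at its lowest located minimum at ωB97M-V/def2-TZVP//B3LYP-D3(BJ)/def2-SVP in the gas phase of the E-alkene path lies 12.4 kcal/mol above that of the Z-alkene path. The Z-alkene path is favoured over the E-alkene path, of the paths computed.

Next, the saddle points themselves. Bond orders are Wiberg bond orders in the IAO basis, at B3LYP-D3(BJ)/def2-SVP. The transition state is central in both paths. For the breaking bond, C8-C7 at the Z-alkene transition state, 2.11 Å, and that bond at the E-alkene transition state, 2.13 Å, are about the same.

Then the end points of the two paths, reactant against ketene product: the reaction energy in electronic energy between the separate, relaxed molecules of the two sides at ωB97M-V/def2-TZVP//B3LYP-D3(BJ)/def2-SVP in the gas phase on the Z-alkene path, 1.1 kcal/mol, is higher than that on the E-alkene path, -1.6 kcal/mol. For a second look at the barriers, the barrier in electronic energy above the reactant at its lowest located minimum at B3LYP-D3(BJ)/def2-SVP in the gas phase on the Z-alkene path, 21.7 kcal/mol, is lower than that on the E-alkene path, 33.4 kcal/mol.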